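`[H]/N=[CH:4]/[CH2:2][CH:8]=[O:9]`

Take the ring of four reacting atoms at the saddle point of this step: C2, C4, O9 and C8. The reaction as drawn is `[H]/N=[CH:4]/[CH2:2][CH:8]=[O:9]>>[H]/N=[CH:4]/[O:9][CH:8]=[CH2:2]`. What changes in this step is this: a carbon-oxygen bond forms, a carbon-carbon bond breaks, a carbon-carbon single bond becomes a double bond and a carbon-oxygen double bond becomes a single bond; the class of this step holds steps that start from one molecule, taken from two public data sets and computed anew, that share one pattern of such changes with it. Membership goes by the changing bonds and by which of them share an atom, not by what else the molecule bears; the largest member has 10 non-hydrogen atoms. What do you have in the reactant? You have an open chain of five non-hydrogen atoms, with an imine at one end, an aldehyde at the other and the methylene carbon C2 between them. C4 is the imine carbon: it bears one hydrogen, a double bond to a nitrogen and a single bond to C2. That nitrogen bears one hydrogen of its own. C8 is the aldehyde carbon: it bears one hydrogen, a single bond to C2 and a double bond to O9. Which atoms are new partners? C4 and O9 are three bonds apart along the chain in the reactant, and the new bond C4-O9 forms. C2-C4 breaks, C2-C8 rises to a double bond and C8-O9 drops to a single bond. What is new in the product? O9 now links C4 and C8 by two single bonds, C4 bears O9 in place of C2, and C2 is a methylene end, double-bonded to C8. The two barriers told here count from the minimum at the reactant end of the path; in this class one molecule passes through the saddle point; all at B3LYP-D3(BJ)/def2-SVP in the gas phase, the geometries and harmonic frequencies too. A barrier with zero-point energy is the electronic barrier plus the change in the energy that vibrations retain at absolute zero. For this step the calculation gives 69.4 kcal/mol in electronic energy and 67.3 kcal/mol with zero-point energy: its correction is -2.1 kcal/mol. In the 244 steps counted for this class the median correction is -2.4 kcal/mol, four in five from -3.3 kcal/mol to -1.3 kcal/mol; this step's correction lies inside that range. With 2.4 kcal/mol taken off, the electronic barrier met the barrier with zero-point energy within 1.1 kcal/mol in at least four of five counted steps; the same serves for a further step of the class. Here: 67.0 kcal/mol with the median correction, 67.3 kcal/mol by the calculation: 0.3 kcal/mol apart, inside the margin.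

How often such an estimate holds was counted on some computed cases of the class; for further cases it may hold less often.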